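Which bonds have to be made and broken between the labelled atoms? Read them off the reaction as drawn: `COC(=O)[C:9]1=[C:4](c2ccc([N+](=O)[O-])cc2)[O:10][C:6](=[O:8])[C:5]1=[O:3]>>COC(=O)[C:9]([C:4](c1ccc([N+](=O)[O-])cc1)=[O:10])=[C:5]=[O:3].[C-:6]#[O+:8]`.

As drawn, from left to right, this step is a loss of carbon monoxide from a furan-2,3-dione to an alpha-oxoketene.

Start with the reactant. You have a five-membered ring of C9, C4, O10, C6 and C5, with O10 as its one ring oxygen. C6 carries O8 as a carbonyl, and its neighbour C5 carries O3 as a carbonyl. What stands on the other two ring atoms? C4 bears a phenyl ring with a nitro group in the para position, C9 bears a methyl ester group through its carbonyl carbon, and a double bond joins C4 to C9.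

Now the changes. O10-C6 breaks and C6-C5 breaks, and no new bond forms between atoms that were apart. What becomes of C6? It ends up bonded to O8 alone: C6-O8, a double bond on the left, is drawn as a triple bond on the right, with a formal minus charge on C6 and a formal plus charge on O8. And the open chain that remains? O10-C4 rises to a double bond, which makes C4 a ketone carbon between the aryl ring and C9. C9-C4 drops to a single bond. C5-C9 rises to a double bond, and you find C5 with two double bonds, one to C9 and one to O3.

All barriers rest on electronic energies from B3LYP-D3(BJ)/def2-SVP; nothing was optimised in a solvent model: the gas-phase geometries are kept, and the energy in such a model is computed on them as they are; a barrier is counted from the reactant at its lowest located minimum. In the gas phase this step's barrier is 29.4 kcal/mol; in a conductor-like polarizable continuum model of toluene it is 30.2 kcal/mol, and the shift is +0.8 kcal/mol. Among the steps counted for the class, 368 in all, the barrier shifts by a median of +1.7 kcal/mol, in eight of ten steps by +0.9 kcal/mol to +2.0 kcal/mol; this step is one of the counted; it lies below that span. If a further step of this class is in question, the barrier in the conductor-like model of toluene is estimated as the one in the gas phase plus 1.7 kcal/mol, in most cases within 0.8 kcal/mol (so far does the span reach from its median); the margin speaks of the shift alone and leaves open whether the continuum model is right. Carried out on this step, the rule gives 29.4 kcal/mol plus 1.7 kcal/mol, that is 31.1 kcal/mol; the calculation in the conductor-like model of toluene gives 30.2 kcal/mol, so that 0.9 kcal/mol lies between the two, outside the margin; had nothing been added, only 0.8 kcal/mol would lie between the two: this step is served better without the rule.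

How often such an estimate holds was counted on some computed cases of the class; for further cases it may hold less often.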